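Take nothing on trust, and begin at the reactant end of the path, with the atoms as drawn: `FC(F)(F)O[c:9]1nc[cH:5][n:8][n:7]1.O=[N+]([O-])c1cccc([C:1]#[CH:4])c1>>O=[N+]([O-])c1cccc(-[c:1]2[cH:5]cn[c:9](OC(F)(F)F)[cH:4]2)c1.[N:8]#[N:7]`. The first molecule is a six-membered ring of three nitrogen atoms and three carbon atoms. In it, N7 is bonded to N8, C9 is bonded to N7 and carries an oxygen with a trifluoromethyl group, and C5 is bonded to N8 and carries a hydrogen. The third ring nitrogen is bonded to C9. The second molecule holds a carbon-carbon triple bond between C1 and C4: C4 carries a hydrogen, and C1 carries a benzene ring with a nitro group. Read across the arrow, the drawing asks for two new bonds, C9-C4 and C5-C1, and for the loss of two old ones, C9-N7 and N8-C5. The new ring is six-membered and holds one nitrogen atom. In that ring, C1 keeps the benzene ring with its nitro group, and C9 keeps the oxygen with its trifluoromethyl group. N7 and N8 leave as dinitrogen.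

What sort of step does the drawing show? As drawn, from left to right, this step is a Diels-Alder reaction of a triazine or pyridazine with an alkyne in which dinitrogen leaves in the same kinetic step. From the saddle point the path followed at this level leads down to the aromatic ring and dinitrogen and passes the bicyclic adduct's geometry without stopping at a minimum.

Each number needs its terms. What follows is electronic energy at B3LYP-D3(BJ)/def2-SVP in the gas phase, with each barrier counted from the complex of the two partners, wherever nothing else is named. Also, by bond order is meant the Wiberg bond order in the IAO basis.

Now test the drawing at C9 and C5: how long are the old bonds there, and how far off stand C4 and C1? 2% into the stretch of the path in which the bonds change, the electronic energy at B3LYP-D3(BJ)/def2-SVP in the gas phase stands at 24.3 kcal/mol above the complex of the two partners; C9-C4 is 2.36 Å long (bond order 0.11), C5-C1 is 2.51 Å long (0.08), C9-N7 is 1.35 Å long (1.33), N8-C5 is 1.35 Å long (1.42).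

Where does the transition state lie? In the calculation, the transition state is reached at 16% of the stretch of the path in which the bonds change. And how high does it stand? The saddle point carries a barrier of 32.6 kcal/mol above the complex of the two partners, in electronic energy at B3LYP-D3(BJ)/def2-SVP in the gas phase. Beside it stands a barrier of 32.9 kcal/mol above the complex of the two partners, in electronic energy at ωB97M-V/def2-TZVP//B3LYP-D3(BJ)/def2-SVP in the gas phase.

How far have C9-C4, C5-C1, C9-N7 and N8-C5 come at that saddle point? The four forming and breaking bonds have made 21% of their change in bond order at the transition state, on average: by that measure (under 40% early, over 60% late) it is early; where it lies on the way, in per cent of the stretch, is another measure. The path runs in two stages through a single transition state, with no minimum between them.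

Do the new bonds and the old ones change together, or one after the other? Along the path C9-N7 lags behind C9-C4, and along the path N8-C5 lags behind C5-C1. Where, then, does C9-C4 reach half of its change, and where N8-C5? C9-C4 reaches half of its change at 25% of the stretch of the path in which the bonds change, and N8-C5 reaches half of its change at 69% of that stretch. And the two bonds that break, C9-N7 and N8-C5: does one of them run ahead of the other? Along the path C9-N7 and N8-C5 change together.

How long are the four bonds at C9 and C5 further on? 51% into the stretch of the path in which the bonds change, the electronic energy at B3LYP-D3(BJ)/def2-SVP in the gas phase stands at 8.4 kcal/mol below the complex of the two partners; C9-C4 is 1.53 Å long (bond order 0.99), C5-C1 is 1.52 Å long (0.98), C9-N7 is 1.57 Å long (0.83), N8-C5 is 1.57 Å long (0.86).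

One check: the point at 51% of that stretch is not the path's end: its energy stands 83.0 kcal/mol above the minimum at the product end of the path. The calculation gives the step a reaction energy that comes to -91.4 kcal/mol between the minima at the two ends of the path, in electronic energy at B3LYP-D3(BJ)/def2-SVP in the gas phase.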